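`COc1ccc([C:8]#[N+:2][CH2-:9])cc1.c1coc([C:3]#[CH:5])n1`

Notes to myself, starting from the drawing. On the left partner, C8 carries a phenyl ring with a methoxy group at the ring position opposite the attachment, and C8 is triply bonded to N2, which bears a formal plus charge. N2 also carries C9, a methylene end with a formal minus charge. The right partner is a terminal alkyne: C5 bears the hydrogen, and C3 bears an oxazole ring, attached through the ring carbon between its oxygen and its nitrogen. The aryl ring stands on one reacting carbon, the oxazole ring on another, and the two reacting carbons with no ring substituent are C9 and C5.

The step as drawn: `COc1ccc([C:8]#[N+:2][CH2-:9])cc1.c1coc([C:3]#[CH:5])n1>>COc1ccc([C:8]2=[N:2][CH2:9][CH:5]=[C:3]2c2ncco2)cc1`.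

The step drawn here, read from left to right, is a 1,3-dipolar cycloaddition of a nitrile ylide to an alkyne.

Two bonds form, C8-C3 and C9-C5. Each joins an end of the left partner to an end of the alkyne. The product as drawn has a five-membered ring with one nitrogen in it. In that drawing C3 and C5 are doubly bonded, where the alkyne has them triply bonded, and C8 and N2 are doubly bonded as well. The formal charges of the left partner are gone from the drawn product, and no hydrogen changes its atom. The aryl ring on C8 and the oxazole ring on C3 end up on neighbouring ring atoms.

Two conventions from here on. For the energies, read every energy as electronic energy at B3LYP-D3(BJ)/def2-SVP in the gas phase unless the sentence names something else, and every barrier as measured from the complex of the two partners. For the bonds, the bond orders are of Wiberg's kind, in the IAO basis.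

Now along the path, with an eye on C8-C3 and C9-C5. At 2% of the stretch of the path in which the bonds change the electronic energy at B3LYP-D3(BJ)/def2-SVP in the gas phase is 5.1 kcal/mol above the complex of the two partners, with C8-C3 at 2.77 Å (bond order 0.05), C9-C5 at 2.83 Å (0.07).

Where does the transition state lie? The transition state lies at 27% of the stretch of the path in which the bonds change.

How high is the climb to it? The calculation finds a barrier of 8.0 kcal/mol at B3LYP-D3(BJ)/def2-SVP in the gas phase, in electronic energy, above the complex of the two partners. Beside it stands a barrier of 9.2 kcal/mol at ωB97M-V/def2-TZVP//B3LYP-D3(BJ)/def2-SVP in the gas phase, in electronic energy, above the complex of the two partners.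

Is this transition state early or late? Early or late is judged here by the bond orders: on average the two forming bonds have come 18% of their way at the transition state (early under 40%, late over 60%), which makes it early; the place on the way, in per cent of the stretch, is a second measure.

For the shape of the whole profile, the path runs in one stage.

The atoms to look at next are C3 and C5 on the alkyne side, each with its new partner. At 73% of the stretch of the path in which the bonds change the electronic energy at B3LYP-D3(BJ)/def2-SVP in the gas phase is 35.1 kcal/mol below the complex of the two partners, with C8-C3 at 2.07 Å (bond order 0.68), C9-C5 at 1.64 Å (0.93). At 73% of that stretch the path is not yet at its end: the energy there lies 50.9 kcal/mol above the minimum at the product end of the path. The calculation gives a reaction energy of -86.0 kcal/mol at B3LYP-D3(BJ)/def2-SVP in the gas phase, in electronic energy, between the minima at the two ends of the path.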